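The forecaster could see two structures, the bonds that change between them and the question put. It could not see a single number of the calculation. What it had to work from was this drawing: `CC[N:9]=[N+:2]=[N-:1].COC(=O)OC[C:4]#[CH:3]>>CC[n:9]1[n:2][n:1][c:4](COC(=O)OC)[cH:3]1`.

What do the structures show? N1 is the terminal nitrogen of the azide chain, N2 is the central nitrogen and N9 carries the ethyl group. C3 is the alkyne carbon that bears hydrogen, and C4 carries the methylene with the carbonate group. The bonds N9-C3 and N1-C4 form, and the product is a five-membered ring with three nitrogens and two carbons.

The step drawn here, read from left to right, is a 1,3-dipolar cycloaddition of an azide to an alkyne.

Partner A is `CC[N:9]=[N+:2]=[N-:1]`, which bears N1, N2 and N9, and partner B is `[CH:3]#[C:4]COC(=O)OC`, which bears C3 and C4.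

What might the climb cost, judged from the drawing alone? The forecaster reasoned that neither partner was strongly activated. It thought the ethyl group on N9 a weak donor and the carbonate-bearing methylene on C4 only mildly withdrawing. The forecaster argued that the cost should lie in partner A having to bend and partner B having to distort from linearity. The forecaster expected no real electronic push from either side to ease that barrier.

How should the two new bonds compare at the saddle point? The forecaster expected the bond from N1 to the substituted carbon C4 to be the longer and less developed one. The bond from N9 to the exposed terminal carbon should be slightly shorter.

Where on the path should the saddle point lie? The forecaster judged that it should be central, neither like the reactants nor like the product.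

What kind of path is there to look at? In the calculation, the path has a single stage, and the saddle point carries a single imaginary frequency of 416i cm-1. The motion in that mode is shared between both new bonds. There, of the stretching of the two forming bonds in the imaginary mode, N9-C3 makes up 46%, and of the stretching of the two forming bonds in the imaginary mode, N1-C4 makes up 54%.

What are the distances at that saddle point? On the side of the terminal alkyne carbon, the optimised structure has N9-C3 measuring 2.14 Å at the transition state. The forecast of 2.17 Å for N9-C3 came out 0.03 Å too long, which counts as a hit. On the side of the substituted carbon stands N1-C4 measuring 2.25 Å. The forecast of 2.24 Å for N1-C4 came out 0.01 Å too short, which counts as a hit. Set side by side, N1-C4 at the transition state, 2.25 Å, is longer than N9-C3, 2.14 Å. The finished ring has N9-C3 measuring 1.36 Å at the product end of the path and N1-C4 measuring 1.36 Å.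

How far have the bonds come at the saddle point? Bond orders are Wiberg bond orders in the IAO basis and charges are IAO charges, at B3LYP-D3(BJ)/def2-SVP. The two forming bonds show a bond order of 0.30 for N9-C3 at the transition state and a bond order of 0.27 for N1-C4. In the azide chain and the alkyne unit, the same structure shows a bond order of 2.14 for N2-N1 and a bond order of 2.54 for C3-C4. Measured against the whole path, N9-C3 stands at 23% of its change in bond order, and N1-C4 stands at 20% of its change in bond order. On average the two forming bonds stand at 22% of their change in bond order. Beside this stands a synchronicity of 0.92 at the transition state. The blind forecast that the transition state would be central does not hold: the saddle point is early.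

Which pairing of frontier orbitals lies closer? For the two partners as separate molecules, the gap from the HOMO of partner A to the LUMO of partner B at B3LYP-D3(BJ)/def2-SVP, 7.3 eV, is larger than the gap from the HOMO of partner B to the LUMO of partner A at B3LYP-D3(BJ)/def2-SVP, 7.0 eV.

Now the energies. Unless something else is named, barriers are counted from the separated molecules and given in electronic energy, in the gas phase, at ωB97M-V/def2-TZVP//B3LYP-D3(BJ)/def2-SVP.

What do the two partners pay to reach the saddle point, and what do they get back from each other? The electronic distortion energy of partner B at B3LYP-D3(BJ)/def2-SVP in the gas phase, 7.2 kcal/mol, is smaller than that of partner A, 17.3 kcal/mol. The 17.3 kcal/mol of electronic energy to distort partner A, the 7.2 kcal/mol of electronic energy to distort partner B and the electronic interaction energy of -12.9 kcal/mol between them add up to the barrier of 11.6 kcal/mol in electronic energy above the separated molecules at B3LYP-D3(BJ)/def2-SVP in the gas phase.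

What does the whole step release? Between the two ends, the calculation arrives at a -79.7 kcal/mol reaction energy at ωB97M-V/def2-TZVP//B3LYP-D3(BJ)/def2-SVP in the gas phase, in electronic energy, between the separate, relaxed molecules of the two sides.

What does a continuum medium do to the height of the saddle point? The barrier, counted from the separated molecules, moves by 0.3 kcal/mol on the way from the gas phase into the SMD (solvation model based on density) continuum model of toluene, at B3LYP-D3(BJ)/def2-SVP, in electronic energy: the two values count as about the same. For the polar medium, the barrier, counted from the separated molecules, moves by 0.6 kcal/mol on the way from the gas phase into the SMD (solvation model based on density) continuum model of acetonitrile, at B3LYP-D3(BJ)/def2-SVP, in electronic energy: the two values count as about the same. With the other continuum model, the barrier, counted from the separated molecules, rises by 1.7 kcal/mol on the way from the gas phase into a conductor-like polarizable continuum model of acetonitrile, at B3LYP-D3(BJ)/def2-SVP, in electronic energy.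

How high is the barrier, then, across the functionals? One set of structures, the saddle point and the minima on both sides as optimised at B3LYP-D3(BJ)/def2-SVP, gives a barrier in electronic energy above the separated molecules in the gas phase of 11.6 kcal/mol at B3LYP-D3(BJ)/def2-SVP, 16.2 kcal/mol at B3LYP/6-31G(d), 14.4 kcal/mol at PBE0-D3(BJ)/def2-TZVP, 17.0 kcal/mol at ωB97X-D/6-311+G(d,p) and 17.0 kcal/mol at ωB97M-V/def2-TZVP. The blind forecast of 26.0 kcal/mol for the barrier in electronic energy above the separated molecules at ωB97M-V/def2-TZVP//B3LYP-D3(BJ)/def2-SVP in the gas phase came out 9.0 kcal/mol too high.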